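Start with the drawing, `C[BH-:7](C)[O+:3]=[CH:8]Cc1ccco1>>C[B:7](C)[O:3][CH2:8]Cc1ccco1`: B7 carries two methyl groups and H7, and it is also joined to O3, so boron has four substituents and a formal negative charge. O3 holds the formal positive charge and sits between B7 and C8, with a double bond on the C8 side. C8 is the former carbonyl carbon: it bears one unnamed hydrogen and a methylene group. That methylene connects C8 to a furan ring, at the ring carbon next to the ring oxygen. The furan is a five-membered ring of four carbons and one oxygen, and none of its atoms has a label.

The step drawn here, read from left to right, is a hydride shift from boron to carbon in the Lewis adduct of a borane and a carbonyl compound.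

Note to self: follow H7. B7 and C8 are both bonded to O3, so H7 starts three bonds away from C8 as drawn. H7-C8 forms and B7-H7 breaks. C8-O3 drops to a single bond. B7-O3 is drawn single on both sides, so the drawing gives that bond no change. The two methyl groups, the methylene group and the furan ring keep all their drawn bonds. The net charge is zero on both sides of the arrow.

In the product, `C[B:7](C)[O:3][CH2:8]Cc1ccco1`, the new bond is H7-C8, and C8 now bears two hydrogens. B7 now has three substituents, its two methyl groups and O3, and the formal charges on B7 and O3 are gone.

The geometries come from B3LYP-D3(BJ)/def2-SVP; the barriers, electronic energies in the gas phase, count from the reactant at its lowest located minimum. This step's barrier reads 10.1 kcal/mol at M06-2X/def2-TZVP and 9.7 kcal/mol at ωB97M-V/def2-TZVP, a move by -0.4 kcal/mol. Among the 120 steps of its class computed alike the median move is 0.0 kcal/mol; between -0.3 kcal/mol and +0.4 kcal/mol lie eight of ten: this step lies under the lower end of that span. The class's median move, 0.0 kcal/mol, is small: what counts on a next step of this class computed alike is the allowance: the barrier at M06-2X/def2-TZVP with the median added came within 0.4 kcal/mol of the barrier at ωB97M-V/def2-TZVP in eight of ten or more of these steps. On this step itself 10.1 kcal/mol with the median added gives 10.1 kcal/mol, 0.4 kcal/mol from the 9.7 kcal/mol at ωB97M-V/def2-TZVP: within that allowance; the allowance is the longer of the span's two sides, so a step beyond the span's nearer end can still lie within the allowance; with nothing added the two barriers lie 0.4 kcal/mol apart; this step is itself among the 120 steps counted.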